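Question: for the ring closure of `[CH2:2]=[CH:9][C:3](=[CH2:8])F` with `C/[CH:5]=[CH:6]/[N+](=O)[O-]` to `C[C@H]1CC(F)=CC[C@@H]1[N+](=O)[O-]`, what does "the barrier" mean, and how many correct values does one saddle point carry?

Answer. Begin with the bonds. C2-C6 forms and C8-C5 forms, joining the two methylene ends of the fluorinated molecule to the two alkene carbons of the nitro compound. Within the first molecule, C2-C9 drops to a single bond and C3-C8 drops to a single bond, while C9-C3 rises to a double bond; C6-C5 drops to a single bond in the second molecule. The fluorine stays on C3, the methyl group on C5 and the nitro group on C6. At the transition state the reacting atoms form a ring of six atoms, in the endo arrangement. How high does this saddle point lie, and how does the answer depend on what is counted?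

A convention comes before any value: what follows is electronic energy at ωB97M-V/def2-TZVP on geometries from B3LYP-D3(BJ)/def2-SVP in the gas phase wherever nothing else is named, with each barrier counted from the separated molecules. Under that convention the climb comes out as an 18.7 kcal/mol barrier in electronic energy above the separated molecules at ωB97M-V/def2-TZVP//B3LYP-D3(BJ)/def2-SVP in the gas phase.

Now the kind of energy. With the vibrational ground state included, the same saddle point carries a 20.6 kcal/mol barrier in electronic energy with zero-point energy above the separated molecules at ωB97M-V/def2-TZVP//B3LYP-D3(BJ)/def2-SVP in the gas phase. The enthalpy of activation is the difference in enthalpy between the transition state and the starting molecules, that is, electronic energy with zero-point and thermal terms at the chosen temperature. Computed this way, the step has a 19.6 kcal/mol barrier in enthalpy above the separated molecules at ωB97M-V/def2-TZVP//B3LYP-D3(BJ)/def2-SVP in the gas phase. As for the correction itself, going from electronic energy to enthalpy at B3LYP-D3(BJ)/def2-SVP in the gas phase moves the barrier, counted from the separated molecules, by 0.9 kcal/mol, which counts as about the same. What does the free energy do? The frequencies show that going from electronic energy to free energy (harmonic, 1 atm) at B3LYP-D3(BJ)/def2-SVP in the gas phase raises the barrier, counted from the separated molecules, by 15.5 kcal/mol. The result is a 34.2 kcal/mol barrier in free energy (harmonic, 1 atm) above the separated molecules at ωB97M-V/def2-TZVP//B3LYP-D3(BJ)/def2-SVP in the gas phase. Treating the low modes differently leads to a 34.5 kcal/mol barrier in free energy (low modes after Grimme, 1 atm) above the separated molecules at ωB97M-V/def2-TZVP//B3LYP-D3(BJ)/def2-SVP in the gas phase.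

Next the level of theory, on unchanged geometries: keeping the structures of the saddle point and of the minima on both sides as B3LYP-D3(BJ)/def2-SVP gave them, the barrier in electronic energy above the separated molecules in the gas phase is 11.8 kcal/mol at B3LYP-D3(BJ)/def2-SVP, 13.4 kcal/mol at PBE0-D3(BJ)/def2-TZVP, 15.7 kcal/mol at ωB97X-D/def2-SVP and 18.7 kcal/mol at ωB97M-V/def2-TZVP. Against the geometry's own level, going from B3LYP-D3(BJ)/def2-SVP to PBE0-D3(BJ)/def2-TZVP//B3LYP-D3(BJ)/def2-SVP, in electronic energy in the gas phase, raises the barrier, counted from the separated molecules, by 1.6 kcal/mol. Likewise, going from B3LYP-D3(BJ)/def2-SVP to ωB97X-D/def2-SVP//B3LYP-D3(BJ)/def2-SVP, in electronic energy in the gas phase, raises the barrier, counted from the separated molecules, by 3.9 kcal/mol.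

The standard state remains. With it changed, the calculation assigns the step a 32.3 kcal/mol barrier in free energy (harmonic, 1 M) above the separated molecules at ωB97M-V/def2-TZVP//B3LYP-D3(BJ)/def2-SVP in the gas phase.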